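Question: in the rearrangement `CC[N+:7](C)([O-:9])[CH:1](C)N>>CC[N:7](C)[O:9][CH:1](C)N`, which bonds change, what does the transition state look like, and how high is the barrier?

Begin with what stands on the reacting atoms in the drawn reactant `CC[N+:7](C)([O-:9])[CH:1](C)N`. N7 carries a formal positive charge and four substituents: an ethyl group, a methyl group, the oxide oxygen O9 and the carbon C1. O9 carries the formal negative charge and is bonded to N7 alone. C1 bears one hydrogen, a methyl group and an amino group. In the product `CC[N:7](C)[O:9][CH:1](C)N` both formal charges are gone, N7 has three substituents, and O9 sits between N7 and C1. Two bonds therefore change: C1-O9 forms and C1-N7 breaks. The nitrogen-oxygen bond is drawn single on both sides, so the three reacting atoms make up a three-membered ring at the saddle point.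

What would one expect from the structures alone? The forecaster pictured C1 as a developing cation between a departing amine and an arriving oxygen. It reasoned that the amino group on C1 would take up part of that positive charge, and that the methyl group would help to a smaller degree. The forecaster concluded that this support should place the barrier below that of a plain alkyl migrant. The forecaster also reasoned that removing the formal charge separation should make the product the more stable side, so that the barrier should be a moderate one. For the geometry it expected a compact ring, with both changing bonds stretched but C1 partly bonded to both neighbours. The forecaster thought that the stabilised carbon would be largely detached from N7 while the new bond to O9 would still be weak, so the breaking bond should be further along than the forming one.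

Now the geometry of the saddle point. The calculation gives lengths of 2.35 Å for C1-O9 and 2.32 Å for C1-N7 at the transition state. On the forming bond: the forecast of 2.05 Å for C1-O9 was 0.30 Å too short. On the breaking bond: the forecast of 2.10 Å for C1-N7 was 0.22 Å too short.

How far has each bond come? A convention is needed here: bond orders are Wiberg bond orders in the IAO basis and charges are IAO charges, at B3LYP-D3(BJ)/def2-SVP on the data set's geometries. The calculation gives a C1-O9 bond order of 0.13 at the transition state and a C1-N7 bond order of 0.19. In terms of progress, C1-O9 stands at 7% of its change in bond order, and C1-N7 stands at 78% of its change in bond order. On the two changing bonds: the blind forecast that C1-N7 would be further along than C1-O9 at the transition state holds: at the transition state, C1-N7 is further along than C1-O9. The unequal progress is expressed by a synchronicity of 0.17 at the transition state. On the average of the two: the two forming and breaking bonds have made 43% of their change in bond order on average at the transition state, and the saddle point is central.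

Where does the charge sit in this three-membered arrangement? The calculation finds a charge of 0.22 e on C1 at the transition state, a charge of -0.75 e on O9 and a charge of -0.07 e on N7.

Only now the energies, and their convention: unless something else is named, an energy here is an electronic energy at B3LYP-D3/TZVP in the gas phase, and a barrier is counted from the reactant as the data set optimised it on its own. The energies are the RGD1 data set's own, at B3LYP-D3/TZVP; the set assigned the saddle point to this reaction with a trained classifier and reports no path followed from it at a DFT level; bond orders and charges are ours, at B3LYP-D3(BJ)/def2-SVP on the data set's geometries. For the forward step the calculation gives a barrier in electronic energy at B3LYP-D3/TZVP in the gas phase (above the reactant as the data set optimised it on its own) that comes to 40.6 kcal/mol. On the barrier: the blind forecast of 28.0 kcal/mol for the barrier in electronic energy at B3LYP-D3/TZVP in the gas phase (above the reactant as the data set optimised it on its own) was 12.6 kcal/mol too low. Comparing the two sides, the calculation gives a reaction energy in electronic energy at B3LYP-D3/TZVP in the gas phase (between the molecules of the two sides, each as the data set optimised it on its own) that comes to -18.4 kcal/mol. For the way back the calculation gives a 59.0 kcal/mol reverse barrier in electronic energy at B3LYP-D3/TZVP in the gas phase (above the product as the data set optimised it on its own).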